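On seeing the structures the forecaster reasoned that the sulfonyl group would make the nitrogen a poor nucleophile. The step as drawn is `CCS(=O)(=O)[N:4]=[S@@:8](C)[CH2:9][CH:6]=[CH2:1]>>CCS(=O)(=O)[N:4]([CH2:1][CH:6]=[CH2:9])[S:8]C`. As drawn, from left to right, this step is a [2,3] rearrangement of an allyl sulfilimine to an N-allyl sulfenamide.

Start with the left side. S8 carries a methyl group and a three-carbon allyl chain tied on through C9, and it is doubly bonded to N4, which bears the ethylsulfonyl group. On the right side, the same chain hangs from N4 through its other end, C1, while S8 keeps its methyl group and its link to N4. That link is drawn double on the left and single on the right. So the sulfur goes from three groups to two, and the nitrogen goes from two groups to three. Read from the drawing, C1-N4 forms and C9-S8 breaks. The double bond moves along the chain: C1-C6 drops to a single bond and C6-C9 rises to a double bond. Both structures are neutral overall.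

The forecaster reasoned that the poor nucleophile would raise the barrier somewhat. It argued that the weak and long carbon-sulfur bond should break readily. From these two points the forecaster inferred a figure for the barrier in electronic energy. On geometry, the forecaster expected C1-N4 to stay long at the transition state. It reasoned that a new single bond to such a poor nucleophile would form at a long distance. The forecaster pictured C9-S8 as a long single bond from the start that would stretch further. The forecaster concluded that bond making and bond breaking would stand about equally far along. That would make the transition state central.

Now for the calculation, beginning with the saddle point itself. The path runs in one stage, and the saddle point has a single imaginary frequency of 233i cm-1. The optimised structure has C1-N4 at 2.39 Å at the transition state, against C1-N4 at 1.47 Å at the product end of the path. The blind forecast of 2.20 Å for C1-N4 at the transition state turned out 0.19 Å too short. On the breaking side, the path starts with C9-S8 at 1.88 Å at the reactant end of the path and reaches C9-S8 at 2.43 Å at the transition state. The forecast of 2.40 Å for C9-S8 turned out 0.03 Å too short, which counts as a hit. In the motion across the saddle point, of the stretching of the two forming and breaking bonds in the imaginary mode, C1-N4 makes up 63%.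

Energies come next. The setting, unless another is named: electronic energy, M06-2X/def2-TZVP//B3LYP-D3(BJ)/def2-SVP, the gas phase, with a barrier measured from the minimum at the reactant end of the path. Between the two structures the calculation has a -15.3 kcal/mol reaction energy between the minima at the two ends of the path, in electronic energy at M06-2X/def2-TZVP//B3LYP-D3(BJ)/def2-SVP in the gas phase. Does the surrounding medium move the climb? Acetonitrile comes first: the barrier, counted from the reactant at its lowest located minimum, rises by 1.6 kcal/mol on the way from the gas phase into a conductor-like polarizable continuum model of acetonitrile, at B3LYP-D3(BJ)/def2-SVP, in electronic energy. A second treatment of that solvent has this: the barrier, counted from the reactant at its lowest located minimum, moves by 0.9 kcal/mol on the way from the gas phase into the SMD (solvation model based on density) continuum model of acetonitrile, at B3LYP-D3(BJ)/def2-SVP, in electronic energy: the two values count as about the same. For toluene, the barrier, counted from the reactant at its lowest located minimum, moves by 0.9 kcal/mol on the way from the gas phase into a conductor-like polarizable continuum model of toluene, at B3LYP-D3(BJ)/def2-SVP, in electronic energy: the two values count as about the same. A second treatment of toluene gives a like answer in form: the barrier, counted from the reactant at its lowest located minimum, moves by 0.1 kcal/mol on the way from the gas phase into the SMD (solvation model based on density) continuum model of toluene, at B3LYP-D3(BJ)/def2-SVP, in electronic energy: the two values count as about the same. As for the height of the saddle point itself, with the saddle point and the minima on both sides kept as optimised at B3LYP-D3(BJ)/def2-SVP, the barrier in electronic energy above the minimum at the reactant end of the path in the gas phase comes to 15.5 kcal/mol at B3LYP-D3(BJ)/def2-SVP, 22.0 kcal/mol at M06-2X/6-31G(d), 18.8 kcal/mol at PBE0-D3(BJ)/def2-SVP, 25.9 kcal/mol at ωB97M-V/def2-TZVP and 24.8 kcal/mol at M06-2X/def2-TZVP. The blind forecast of 23.0 kcal/mol for the barrier in electronic energy above the minimum at the reactant end of the path at M06-2X/def2-TZVP//B3LYP-D3(BJ)/def2-SVP in the gas phase turned out 1.8 kcal/mol too low, which counts as a hit.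

How far have the bonds come at the saddle point? Bond orders are Wiberg bond orders in the IAO basis and charges are IAO charges, at B3LYP-D3(BJ)/def2-SVP. The new bond shows a C1-N4 bond order of 0.26 at the transition state, and the old one shows a C9-S8 bond order of 0.40. Inside the chain the calculation has a C6-C9 bond order of 1.41 and a C1-C6 bond order of 1.57. The sulfur goes from S8 with a charge of 0.87 e at the reactant end of the path to S8 with a charge of 0.58 e at the transition state. The nitrogen goes from N4 with a charge of -0.96 e at the reactant end of the path to N4 with a charge of -0.84 e at the transition state. Counting progress, C1-N4 stands at 26% of its change in bond order, and C9-S8 stands at 52% of its change in bond order. The two forming and breaking bonds have made 39% of their change in bond order on average. At the transition state, C9-S8 is further along than C1-N4, and the step has a synchronicity of 0.67 at the transition state. Bond making and bond breaking are thus less evenly advanced than the forecaster expected. The blind forecast that the transition state would be central does not hold: the transition state is early.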